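In `c1(C(NCCOC)=O)ccc2[n+](c(C#N)c([n+](c2c1)[O-:5])[O-])[O-].C[CH2:9][Br:6]>>c1(c(C#N)[n+](c2c([n+]1[O:5][CH2:9]C)cc(C(NCCOC)=O)cc2)[O-])[O-].[Br-:6]`, O5 sits on a ring nitrogen with a formal positive charge, and one neighbouring ring carbon bears a second oxygen with a formal negative charge. The next ring carbon carries the cyano group and is joined to a second positively charged nitrogen, which bears a third oxygen. An amide group stands on the fused benzene ring. C9 is a methylene carbon between a methyl group and Br6. O5-C9 forms and C9-Br6 breaks. In kind, the step is a halide displacement at carbon by an anion.

The forecaster reasoned that the negative charge was spread over the ring oxide, the two nitrogen oxide groups and the cyano group. It reasoned that O5 would be much less basic than a simple alkoxide. The forecaster expected little driving force from a nitrogen-alkoxy product. It thought that the methyl group on C9 would slow the attack modestly. The forecaster expected the amide hydrogen and the hydrogens of the bromoethane to stabilise the two partners in contact, and it reasoned that this would raise the barrier. A weak nucleophile and a step with little driving force should give a somewhat late and loose transition state. C9-Br6 should stretch well beyond a normal bond, and O5-C9 should stay well longer than a finished bond.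

What do the optimised structures show? For the carbon-bromine bond, the computation shows a C9-Br6 separation of 1.98 Å in the path's first minimum, and for the carbon-oxygen bond O5-C9 measuring 1.46 Å at the path's product end. The saddle point shows lengths of 2.07 Å for O5-C9 and 2.43 Å for C9-Br6 at the transition state. The forecast of 1.96 Å for O5-C9 turned out 0.11 Å too short. The guess of 2.43 Å for C9-Br6 came out right to the printed digit. GFN2-xTB gave both the charges and the Wiberg bond orders. The saddle point carries O5-C9 with a bond order of 0.29 at the saddle point and C9-Br6 with a bond order of 0.54. By these bond orders, the transition state lies earlier than the somewhat late one that was forecast. Which molecule gives electrons? The substrate has given up charge at the transition state, and the bromoethane has taken up charge at the transition state.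

Now the energy. Structures and energies were produced by OrbMol v2, a neural network potential. Gas-phase electronic energy is meant, counted from the two partners' complex, unless noted. This step has a 14.0 kcal/mol barrier. The blind forecast of 23.0 kcal/mol for the barrier proved 9.0 kcal/mol too high. One initial conformer lies behind the barrier. The potential was trained to match ωB97M-V/def2-TZVPD.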